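Student: In `C[C:6](=O)[N@H+:2]([O-:9])[CH2:7]C>>C[C:6](=O)[NH:2][O:9][CH2:7]C` the ethyl group seems to hop from nitrogen to oxygen. How do I follow that move atom by atom?

Tutor: Start with what the drawing shows. In the reactant `C[C:6](=O)[N@H+:2]([O-:9])[CH2:7]C` the nitrogen N2 carries four things: a hydrogen, the oxide oxygen O9, the acetyl carbon C6 and the methylene carbon C7 of the ethyl group. N2 is drawn with a positive formal charge and O9 with a negative one, and the two atoms are directly bonded. C6 bears a carbonyl oxygen and a methyl group, and C7 bears the other methyl group. In the product `C[C:6](=O)[NH:2][O:9][CH2:7]C` both formal charges are gone. N2 keeps its hydrogen, C6 and O9, while C7 now hangs on O9.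

Two bonds tell the story as drawn. C7-N2 breaks, and C7-O9 forms. N2 and O9 stay joined throughout, so C7 moves from one atom to its direct neighbour.

That leaves several things open. Where on the path does the transition state lie? How high is it? Do the bonds change in one go or in separate phases? Where do the atoms stand on either side of the top?

Two conventions are needed. For anything about how strong a bond is, the bond orders are of Wiberg's kind, in the IAO basis and the charges are IAO charges. For the energies, what follows is electronic energy at B3LYP-D3(BJ)/def2-SVP in the gas phase wherever nothing else is named, with each barrier counted from the minimum at the reactant end of the path.

Now walk the path from the reactant end, and keep your eyes on C7 and its two distances, the one to N2 and the one to O9. On the way up, at 26% of the stretch of the path in which the bonds change the electronic energy at B3LYP-D3(BJ)/def2-SVP in the gas phase is 51.1 kcal/mol above the minimum at the reactant end of the path, with C7-O9 at 1.96 Å (bond order 0.25), C7-N2 at 1.83 Å (0.54).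

The next thing to look for is the top itself. As for its place, the transition state comes at 34% of the stretch of the path in which the bonds change, and judged by how far the bond changes have come, the transition state is central. At that spot, at 34% of the stretch of the path in which the bonds change the electronic energy at B3LYP-D3(BJ)/def2-SVP in the gas phase is 51.9 kcal/mol above the minimum at the reactant end of the path, with C7-O9 at 1.93 Å (bond order 0.35), C7-N2 at 1.87 Å (0.44).

How high is that, stated as a barrier? The calculation gives a 51.9 kcal/mol barrier in electronic energy above the minimum at the reactant end of the path at B3LYP-D3(BJ)/def2-SVP in the gas phase. A single-point energy on the same geometry yields a 54.5 kcal/mol barrier in electronic energy above the minimum at the reactant end of the path at ωB97M-V/def2-TZVP//B3LYP-D3(BJ)/def2-SVP in the gas phase.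

Your question about phases comes next. On that matter, along the path the bonds change in one stage. Each of the two bonds also has its own marker. For the old bond, C7-N2 reaches half of its change at 33% of the stretch of the path in which the bonds change. For the new one, C7-O9 reaches half of its change at 46% of that stretch.

Student: And past the top, what do I watch?

Tutor: The same three atoms. Look again at the distance from C7 to O9 and from C7 to N2, and read the bond orders beside them. On the product side, at 75% of the stretch of the path in which the bonds change the electronic energy at B3LYP-D3(BJ)/def2-SVP in the gas phase is 31.3 kcal/mol above the minimum at the reactant end of the path, with C7-O9 at 1.77 Å (bond order 0.77), C7-N2 at 2.04 Å (0.05).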